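The bonds to make and break come straight off `CO[C@H:1]1[CH:2]=[C:8](Cc2ccccc2)[C:7]1=O>>CO/[CH:1]=[CH:2]/[C:8](Cc1ccccc1)=[C:7]=O`: C7-C1 breaks, C7-C8 and C2-C1 each rise to a double bond, and C8-C2 drops to a single bond. No bond forms between atoms that were apart on the left. The ring on the left holds four carbons, C1, C2, C8 and C7, with the methoxy group on C1, the benzyl group on C8 and the ketone oxygen on C7. Both groups stay where they are on the right. C1 is drawn as a stereocentre on the left and as an alkene carbon on the right.

The step drawn here, read from left to right, is an electrocyclic ring opening of a cyclobutenone to a vinylketene.

The saddle point and the minima on both sides were optimised at B3LYP-D3(BJ)/def2-SVP, and every other level here is a single point on those geometries. As someone who has to plan around a ring like this, I have two questions. How high is the barrier to opening it? How far does that number differ from level to level?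

For the energies, barriers are counted from the reactant at its lowest located minimum; unless something else is named they are given in electronic energy, in the gas phase, at B3LYP-D3(BJ)/def2-SVP. The geometry's own level gives a barrier in electronic energy above the reactant at its lowest located minimum at B3LYP-D3(BJ)/def2-SVP in the gas phase that comes to 23.2 kcal/mol. The level that changes the basis set alone returns a barrier in electronic energy above the reactant at its lowest located minimum at B3LYP-D3(BJ)/6-31G(d)//B3LYP-D3(BJ)/def2-SVP in the gas phase that comes to 23.6 kcal/mol. A second functional on the original basis set brings a barrier in electronic energy above the reactant at its lowest located minimum at PBE0-D3(BJ)/def2-SVP//B3LYP-D3(BJ)/def2-SVP in the gas phase that comes to 25.6 kcal/mol. The level that changes both functional and basis set brings a barrier in electronic energy above the reactant at its lowest located minimum at ωB97M-V/def2-TZVP//B3LYP-D3(BJ)/def2-SVP in the gas phase that comes to 27.3 kcal/mol.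

Now the two ends of the step, the ring against the open chain. The geometry's own level gives a -4.7 kcal/mol reaction energy in electronic energy between the separate, relaxed molecules of the two sides at B3LYP-D3(BJ)/def2-SVP in the gas phase, and the change of basis set gives a -2.9 kcal/mol reaction energy in electronic energy between the separate, relaxed molecules of the two sides at B3LYP-D3(BJ)/6-31G(d)//B3LYP-D3(BJ)/def2-SVP in the gas phase. The second functional returns a -0.4 kcal/mol reaction energy in electronic energy between the separate, relaxed molecules of the two sides at PBE0-D3(BJ)/def2-SVP//B3LYP-D3(BJ)/def2-SVP in the gas phase, and the level that changes both gives a -1.3 kcal/mol reaction energy in electronic energy between the separate, relaxed molecules of the two sides at ωB97M-V/def2-TZVP//B3LYP-D3(BJ)/def2-SVP in the gas phase.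

How far does each barrier stand from the one at the geometry's own level? Going from B3LYP-D3(BJ)/def2-SVP to B3LYP-D3(BJ)/6-31G(d)//B3LYP-D3(BJ)/def2-SVP, in electronic energy in the gas phase, moves the barrier, counted from the reactant at its lowest located minimum, by 0.4 kcal/mol, which counts as about the same. For the second functional, going from B3LYP-D3(BJ)/def2-SVP to PBE0-D3(BJ)/def2-SVP//B3LYP-D3(BJ)/def2-SVP, in electronic energy in the gas phase, raises the barrier, counted from the reactant at its lowest located minimum, by 2.4 kcal/mol. And for the level that changes both, going from B3LYP-D3(BJ)/def2-SVP to ωB97M-V/def2-TZVP//B3LYP-D3(BJ)/def2-SVP, in electronic energy in the gas phase, raises the barrier, counted from the reactant at its lowest located minimum, by 4.1 kcal/mol.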